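Let us start from what is drawn. The reactant `C1=N[C@H]2[CH2:8][C@H:6]2[O:5]1` is a five-membered ring holding one oxygen and one nitrogen, with a three-membered carbon ring fused onto it. C6 sits at the ring fusion: it carries O5, the hydrogen H6, the methylene carbon C8 and the other fusion carbon. C8 is the only atom of the small ring that lies outside the five-membered ring. In the product `C1=N[C@@H]([CH3:8])[C-:6]=[O+:5]1` that carbon has become a methyl group on the carbon next to nitrogen, and C6 is drawn with a negative charge beside a positively charged O5.

So the list of changes is short. C8-C6 breaks, C6-H6 breaks, and C8-H6 forms. C6, H6 and C8 are the three reacting atoms, and they make a ring of three at the transition state: the hydrogen goes from one carbon to its direct neighbour while the link between those two carbons is given up.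

What would one expect from the drawing alone? The forecaster reasoned that C6 ends up as a divalent carbon leaning on the lone pair of its oxygen, and that such a product should lie high above the closed-shell reactant. It reasoned that the way back should be easy, so the barrier should stand only a little above the product. The forecaster concluded that a step this costly should have a late transition state. On the sequence, the forecaster thought the small-ring bond C8-C6 to be the weakest link, which should stretch first. It expected H6 to move across only afterwards, so that the path would run in two stages through its one transition state.

Now we walk the path. Two conventions before any number: barriers are counted from the minimum at the reactant end of the path; unless something else is named they are given in electronic energy, in the gas phase, at B3LYP-D3(BJ)/def2-SVP; and the bond orders are of Wiberg's kind, in the IAO basis.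

We go straight to the top and look at where H6 stands between its two carbons, and at what remains between C8 and C6: at 36% of the stretch of the path in which the bonds change the electronic energy at B3LYP-D3(BJ)/def2-SVP in the gas phase is 60.6 kcal/mol above the minimum at the reactant end of the path, with C8-H6 at 1.34 Å (bond order 0.41), C6-H6 at 1.30 Å (0.51), C8-C6 at 1.90 Å (0.54). For the location, the transition state lies at 36% of the stretch of the path in which the bonds change. On that question, the blind forecast that the transition state would be late does not hold: judged by how far the bond changes have come, the transition state is central.

How high is the climb? The calculation gives a 60.6 kcal/mol barrier in electronic energy above the minimum at the reactant end of the path at B3LYP-D3(BJ)/def2-SVP in the gas phase. A single point on the same geometry gives a 59.0 kcal/mol barrier in electronic energy above the minimum at the reactant end of the path at ωB97M-V/def2-TZVP//B3LYP-D3(BJ)/def2-SVP in the gas phase. On the height, the blind forecast of 52.0 kcal/mol for the barrier in electronic energy above the minimum at the reactant end of the path at B3LYP-D3(BJ)/def2-SVP in the gas phase came out 8.6 kcal/mol too low.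

Next we ask where along the stretch each of the three bonds passes its midpoint. For the new bond to hydrogen, C8-H6 is half changed at 39% of the stretch of the path in which the bonds change. For the old one, C6-H6 is half changed at 38% of that stretch. For the ring bond, C8-C6 is half changed at 39% of that stretch. On the sequence, the blind forecast that C8-C6 would change before C8-H6 along the path stays open: the calculation does not settle it. On the shape of the path, the forecast that the path would run in two stages does not hold: the path runs in one stage.

What is left to see is the product end, with the methyl group in place and C6 on its own beside O5. Here we look at the distance of H6 from its old carbon and at the separation of the two carbons: at 97% of the stretch of the path in which the bonds change the electronic energy at B3LYP-D3(BJ)/def2-SVP in the gas phase is 42.3 kcal/mol above the minimum at the reactant end of the path, with C8-H6 at 1.10 Å (bond order 0.93), C6-H6 at 2.11 Å (0.03), C8-C6 at 2.23 Å (0.12). At this level, the transition state stands further above the product end than the forecaster expected.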